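Faced with `C[C:1]#[N+:2][CH2-:3].c1ccc([C:9]#[CH:4])nc1>>C[C:1]1=[N:2][CH2:3][C:9](c2ccccn2)=[CH:4]1`, the forecaster pictured a highly reactive dipole meeting a terminal alkyne that carries a pyridyl ring. As drawn, from left to right, this step is a 1,3-dipolar cycloaddition of a nitrile ylide to an alkyne. Partner A is `[CH2-:3][N+:2]#[C:1]C`, which bears C1, N2 and C3, and partner B is `[CH:4]#[C:9]c1ccccn1`, which bears C4 and C9. In partner A the chain runs from C1 through N2 to C3, and C1 also carries a methyl group. In partner B the pyridyl ring sits on C9, and C4 is the terminal carbon. The bonds C1-C4 and C3-C9 form, and the drawn product is a five-membered ring of C1, N2, C3, C9 and C4.

The forecaster reasoned that C1 would bond readily to the terminal carbon C4. The forecaster expected C3 to have the harder task at the internal carbon C9 with its ring. From this it reasoned that the C3-C9 distance would be clearly greater than the C1-C4 distance at the transition state. The forecaster argued that a highly reactive dipole and a strongly exergonic step should give an early transition state, with both forming bonds long and the alkyne still close to linear. The pyridyl ring should conjugate with the developing alkenyl system and should keep the barrier in check. Loss of translational and rotational freedom on the way from the complex to the cyclic transition state should add an entropic cost to the free-energy barrier. With those thoughts the forecaster guessed a figure for the barrier and for each of the two distances.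

From the structures the discussion now turns to the calculation. The path runs in one stage. The calculation finds C1-C4 at 2.36 Å at the transition state, and the forecast of 2.20 Å for C1-C4 is 0.16 Å shorter than the calculated value. The optimised structure also has C3-C9 at 2.66 Å; the forecast of 2.50 Å for C3-C9 is 0.16 Å shorter than the calculated value. For comparison, the finished ring has C1-C4 at 1.47 Å at the product end of the path and C3-C9 at 1.51 Å.

Distances describe the nuclei, and the electrons need measures of their own. Charges are IAO charges and bond orders are Wiberg bond orders in the IAO basis, at B3LYP-D3(BJ)/def2-SVP. The forming bonds carry a bond order of 0.24 for C1-C4 at the transition state and a bond order of 0.14 for C3-C9. In the frameworks of the two partners the saddle point has a bond order of 2.59 for C4-C9 and a bond order of 1.52 for C3-N2. C1-C4 has covered 21% of the way to its product bond order, and C3-C9 has covered 14% of the way to its product bond order. On average the two forming bonds stand at 17% of their change in bond order. On the position of the saddle point along the path, the blind forecast that the transition state would be early holds: the saddle point is early.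

Between the partners, partner A has given up 0.17 e of charge at the transition state, and partner B has taken up 0.17 e of charge at the transition state. At the dipole's two ends, C1 carries -0.09 e on C1 at the reactant end of the path and then 0.05 e on C1 at the transition state. C3 has -0.28 e on C3 at the reactant end of the path and then -0.24 e on C3 at the transition state.

For the energies, the setting, unless another is named: free energy (low modes after Grimme, 1 M), ωB97M-V/def2-TZVP//B3LYP-D3(BJ)/def2-SVP, the gas phase, with a barrier measured from the complex of the two partners. The electronic distortion energy of partner A at B3LYP-D3(BJ)/def2-SVP in the gas phase, 7.6 kcal/mol, is larger than that of partner B, 5.0 kcal/mol. Against these costs stands an electronic interaction energy of -10.7 kcal/mol between the two distorted partners at the transition state at B3LYP-D3(BJ)/def2-SVP in the gas phase. The whole step comes with a -88.5 kcal/mol reaction energy at ωB97M-V/def2-TZVP//B3LYP-D3(BJ)/def2-SVP in the gas phase, in free energy (low modes after Grimme, 1 M), between the minima at the two ends of the path. The calculation gives it a barrier of 11.2 kcal/mol at ωB97M-V/def2-TZVP//B3LYP-D3(BJ)/def2-SVP in the gas phase, in free energy (low modes after Grimme, 1 M), above the complex of the two partners. The blind forecast of 15.0 kcal/mol for the barrier in free energy (low modes after Grimme, 1 M) above the complex of the two partners at ωB97M-V/def2-TZVP//B3LYP-D3(BJ)/def2-SVP in the gas phase lies 3.8 kcal/mol over the calculated value.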